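In `Fc1cccc([C:5]#[N+:6][O-:2])c1.C[C:7](F)=[CH2:4]>>C[C@:7]1(F)[O:2][N:6]=[C:5](c2cccc(F)c2)[CH2:4]1` the groups at the reacting atoms can be read straight from the drawing. C5, the carbon of the nitrile oxide `[O-:2][N+:6]#[C:5]c1cccc(F)c1`, bears a phenyl ring, and that ring carries a fluorine atom meta to the position bonded to C5. N6 bears a formal positive charge and O2 a formal negative charge, and neither atom carries a further substituent. In the alkene `[CH2:4]=[C:7](C)F`, C7 bears a methyl group and a fluorine atom, whereas C4 is a methylene end with two hydrogens and no other group. The step drawn here, read from left to right, is a 1,3-dipolar cycloaddition of a nitrile oxide to an alkene.

Two bonds form. C5-C4 joins the carbon of the nitrile oxide to the methylene end of the alkene, and O2-C7 joins the oxygen to the carbon that bears the methyl group and the fluorine atom. C4-C7 drops to a single bond. C5-N6 is drawn as a triple bond in the nitrile oxide and as a double bond in the product. The formal charges on N6 and O2 are absent from the drawn product `C[C@@:7]1(F)[CH2:4][C:5](c2cccc(F)c2)=[N:6][O:2]1`, in which O2, N6, C5, C4 and C7 are linked in a ring. In that ring C5 keeps its fluorinated phenyl ring and is doubly bonded to N6, while C4 remains a methylene group, now lying between C5 and C7. C7 is bonded to O2, C4, the methyl group and the fluorine atom. These are four different substituents, so C7 is a stereocentre in the product, and the structure is drawn with one definite configuration there. The fluorine atom on the phenyl ring and the methyl group on C7 pass through the step with their own bonds unchanged as drawn. At the saddle point the reacting atoms form a ring of five atoms: C5, N6, O2, C7 and C4.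

At B3LYP-D3(BJ)/def2-SVP in the gas phase: electronic energies, counted from the complex of the two partners; a bond's progress is the share made of its change in Wiberg bond order between the path's two ends. The step has a barrier of 14.8 kcal/mol and a reaction energy of -45.7 kcal/mol. At the saddle point C5-C4 measures 2.23 Å (bond order 0.29) and O2-C7 measures 2.41 Å (bond order 0.17). On the mean the two forming bonds have come 23% of their way at the saddle point; the 1,461 steps of its class computed alike show a median of 26%, eight of ten between 21% and 31%: this step lies inside that span. Cut in two at their median reaction energy, -34.6 kcal/mol, these steps part so: the more downhill half has its saddle points at a median of 24%, the other half at 29%: in this class the bonds have come less far at the saddle points of the more downhill steps; this step is of the more downhill half. Three classes, computed alike and ordered by their median reaction energies, each with that median and, behind it, the median of how far the bonds have come at its saddle points: this step's class, 1,461 steps: -34.6 kcal/mol, 26%; a loss of carbon dioxide from a beta-lactone ([2+2] cycloreversion to an alkene), 142 steps: -14.7 kcal/mol, 59%; a Diels-Alder reaction of an azine with an alkene, 210 steps: -7.0 kcal/mol, 42%. Within 5 points of the median of this step's class: there lie eight of ten or more of its steps, and so much a next step of the class has to allow for; less far the more downhill that next step is. For steps of this kind the more reliable ωB97M-V/def2-TZVP puts the reaction energy about 10 kcal/mol lower than B3LYP-D3(BJ)/def2-SVP does, which would make it about -56 kcal/mol for this step. At ωB97M-V/def2-TZVP the median reaction energy for this step's class would be about -45 kcal/mol in place of -34.6 kcal/mol. At ωB97M-V/def2-TZVP the median reaction energy for the Diels-Alder reaction of an azine with an alkene would be about -13 kcal/mol in place of -7.0 kcal/mol.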